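The forecaster judged the alkyne of the substrate to be essentially unactivated as a partner for the anisyl azide: `C([C:3]#[CH:5])OCn1c(c(CC)c(=O)[nH]c1=O)Cc1cc(cc(C)c1)C.c1cc(ccc1[N:9]=[N+:7]=[N-:6])OC>>C(OCn1c(=O)[nH]c(c(CC)c1Cc1cc(C)cc(C)c1)=O)[c:3]1[n:6][n:7][n:9]([cH:5]1)-c1ccc(cc1)OC`. The drawing shows a cycloaddition of an azide to a terminal alkyne that gives the 1,4-triazole. The forecaster had the structures, the changing bonds, the method and what was asked, but no number.

The substrate contains a six-membered ring with two carbonyl groups, and neighbouring ring carbons bear an ethyl group and a dimethylbenzyl group. The ring nitrogen beside the benzyl-bearing carbon carries a chain of methylene, ether oxygen and a second methylene. That second methylene is bonded to C3, and C3 is triply bonded to the terminal carbon C5. In the azide, N9 bears the anisyl ring, N7 is the central nitrogen and N6 is the terminal one. In the product, C5-N9 and C3-N6 are new bonds, and C3, C5, N9, N7 and N6 make up the triazole ring.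

The forecaster reasoned that the ether oxygen would withdraw only weakly and that the six-membered ring would be too remote to affect the reacting carbons. The methoxy group should make the azide slightly richer in electrons, but the forecaster expected little polar assistance. The barrier was thought to resemble that of simple azide and alkyne pairs. It should be dominated by the cost of bending and distorting both partners. The forecaster reasoned that some attraction between the rings of the two partners would be lost at the saddle point, and it concluded that this should push the barrier slightly upward.

Both forming bonds were thought to be long at the saddle point. The forecaster argued that the terminal nitrogen N6 would be unhindered and carry the larger orbital coefficient, though the latter holds for an azide's LUMO and is wrong for its HOMO. N9 was taken to be more hindered and, mistakenly, less nucleophilic; the substituted nitrogen is in fact the nucleophilic end of an azide. The forecaster expected C3-N6 to be the shorter of the two and C5-N9 the longer.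

OrbMol v2 (a neural network potential) supplied both geometries and energies. The potential stands in for ωB97M-V with def2-TZVPD. A small network taught on related steps at the potential's target DFT level corrected geometries and energies alike. As to the energies, the scale is gas-phase electronic energy, from the complex of the two partners. The calculation finds a 22.2 kcal/mol barrier; the blind forecast of 23.0 kcal/mol for the barrier came out 0.8 kcal/mol too high. For the overall step, the energy balance is a -70.4 kcal/mol reaction energy between the two end minima. Just one starting arrangement and conformer of the partners was followed.

Now the bonds themselves. GFN2-xTB supplied charges and Wiberg bond orders. The transition state comes with a C5-N9 bond order of 0.25 in the transition state and a C3-N6 bond order of 0.26. Within the alkyne and azide units, the same structure has a C5-C3 bond order of 2.58, an N9-N7 bond order of 1.44 and an N7-N6 bond order of 2.09.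

The triazole ring of the product has C5-N9 measuring 1.35 Å at the path's end and a C3-N6 distance of 1.36 Å at the path's end. The saddle point has C5-N9 at 2.13 Å at the saddle point; the guess of 2.24 Å for C5-N9 came out 0.11 Å too long. On the other new bond, the same structure has C3-N6 of length 2.15 Å at the saddle; the guess of 2.08 Å for C3-N6 came out 0.07 Å too short.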